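How high is the barrier of this step, `C1Cc2ccc(cc2C1)Nc1n[c:8](c(CCC)cn1)[O-:3].C[CH2:1][Br:5]>>c1c(ccc2CCCc12)Nc1ncc([c:8](n1)[O:3][CH2:1]C)CCC.[Br-:5]`, given that I keep meeting several numbers for one saddle point?

Begin with the bonds. O3-C1 forms and C1-Br5 breaks. O3 carries the negative charge of the substrate and is bonded to C8, C1 is the methylene carbon of the bromoethane, and Br5 leaves as bromide. The rest of the substrate is drawn the same on both sides.

In kind, the step is a halide displacement at carbon by an aryloxide.

Three questions are open. How high does the saddle point stand? Does that height change with the kind of energy? Does it change with the place where the count begins?

For a first figure we need a convention: barriers start from the isolated molecules, in gas-phase electronic energy, unless said otherwise. Both geometries and energies were computed with OrbMol v2, a neural network potential. On that convention this step has a barrier of 2.6 kcal/mol, in electronic energy, above the separate molecules. The barrier belongs to a single initial conformer.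

Now take the kind of energy. The treatment of low modes after Grimme gives each vibration an entropy between that of a harmonic oscillator and that of a free rotor, nearer the rotor the softer the vibration, while zero-point energy and enthalpy stay harmonic. In free energy (Grimme's treatment of low modes, 1 atm and 298 K), the barrier from the separate molecules is 13.1 kcal/mol above its value in electronic energy. That leaves the step with a barrier of 15.7 kcal/mol, in free energy, above the isolated molecules.

Now take the zero of the count. Two partners offer two zeros: the molecules apart, and the pair bound to each other. The second zero brings in a barrier of 15.6 kcal/mol, in electronic energy, above the two partners' complex. Put as a gap between the zeros, from the complex of the two partners the electronic barrier is 13.0 kcal/mol higher than from the separate molecules. Beside these stands a barrier of 16.2 kcal/mol, in free energy, above the partners' complex. The potential approximates ωB97M-V in def2-TZVPD.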